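The forecaster could see the drawn structures, the list of bonds that change, the level and the medium. It could see no energy, no length and no bond order from the calculation.

What do the structures say? The reactant is `C/N=C/CC(N)O`, written with labels as `N[CH:4](O)C/[CH:1]=[N:7]/[CH3:9]`. C4 carries an amino group, a hydroxyl group and the hydrogen H4. C1 is the imine carbon, doubly bonded to N7, and N7 carries the methyl carbon C9 with H9. In the products `[CH2:9]=[N:7][CH:1]1C[C:4]1(N)O` and `[H][H]` a ring of three carbons has closed. C4-H4 breaks and C9-H9 breaks. H4-H9 forms and C4-C1 forms. The double bond to nitrogen is drawn at C1 in the reactant and at C9 in the product. The reacting atoms form a ring of six atoms at the transition state.

How high did the forecaster think the barrier would be? The forecaster reasoned that both bonds from carbon to hydrogen would have to be largely given up before the bond between the two hydrogens could pay anything back. It reasoned that closing a ring of three atoms would add to the cost. The forecaster thought that the amino and hydroxyl groups on C4 would help with a positive charge there, but that this help would not weigh much against the rest. A very costly step was expected.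

Where did the forecaster place the transition state? The forecaster judged the products to be the poorer side in energy, so it expected a transition state toward the product side. The two hydrogens should then already stand close to one another, and the methyl bond to H9 should be stretched well beyond its normal length.

Now the calculated geometry, beginning with the new bond between the hydrogens. The optimised saddle point has H4-H9 measuring 0.98 Å at the transition state, set against H4-H9 measuring 0.76 Å at the product end of the path. The blind forecast of 0.95 Å for H4-H9 at the transition state is 0.03 Å shorter than the calculated value and counts as a hit.

What of the methyl hydrogen? The bond starts with C9-H9 measuring 1.10 Å at the reactant end of the path, and the calculation finds C9-H9 measuring 1.54 Å at the transition state. On this distance, the forecast of 1.48 Å for C9-H9 is 0.06 Å shorter than the calculated value and counts as a hit.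

The other two bonds complete the geometry: the saddle point shows C4-H4 measuring 1.83 Å and C4-C1 measuring 2.20 Å.

How high is the climb? A word on conventions: barriers are counted from the minimum at the reactant end of the path; unless something else is named they are given in electronic energy, in the gas phase, at M06-2X/def2-TZVP//B3LYP-D3(BJ)/def2-SVP. The computed path has a 96.4 kcal/mol barrier in electronic energy above the minimum at the reactant end of the path at M06-2X/def2-TZVP//B3LYP-D3(BJ)/def2-SVP in the gas phase. The blind forecast of 84.0 kcal/mol for the barrier in electronic energy above the minimum at the reactant end of the path at M06-2X/def2-TZVP//B3LYP-D3(BJ)/def2-SVP in the gas phase lies 12.4 kcal/mol under the calculated value.

How far have the bonds come at the top? Here the bond orders are of Wiberg's kind, in the IAO basis and the charges are IAO charges, at B3LYP-D3(BJ)/def2-SVP. For the ring closure, C4-C1 has covered 20% of the way to its product bond order at the transition state, while C4-H4 has covered 69% of the way to its product bond order. For the whole set, the four forming and breaking bonds have made 49% of their change in bond order on average. As to its place on the path, the blind forecast that the transition state would be late does not hold: this is a central transition state.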